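`Brc1ccc([C:7]2=[CH:5][CH:6]=[CH:4][C@H:2]2[SiH3:9])cc1`

Si9-C2 and Si9-C4 are the bonds to settle in `Brc1ccc([C:7]2=[CH:5][CH:6]=[CH:4][C@H:2]2[SiH3:9])cc1>>Brc1ccc([C:7]2=[CH:2][C@H:4]([SiH3:9])[CH:6]=[CH:5]2)cc1`: which is made and which is broken? The step drawn here, read from left to right, is a [1,5]-sigmatropic shift of a silyl group around a cyclopentadiene ring.

Si9-C2 breaks and Si9-C4 forms. No other bond is made or broken outright, and silicon bears its three hydrogens on both sides.

What does the reactant look like around these atoms? It is a five-membered carbon ring with C2, C7, C5, C6 and C4 in sequence, closed by a bond from C4 back to C2. The double bonds are drawn at C5-C7 and C4-C6, with C6-C5 single between them. C2 is the one saturated ring carbon and a stereocentre: it bears Si9 and one hydrogen, and its ring neighbours are C7 and C4.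

What sits at the other ring atoms? C7 bears the para-bromophenyl group and no hydrogen. C4, C5 and C6 each bear one hydrogen. C4 is a ring neighbour of C2, so silicon passes to the adjacent ring carbon.

What is new in the product? C4 is now the saturated ring carbon and the stereocentre, bearing Si9 and its one hydrogen. C2 bears one hydrogen and no silicon. C2-C7 rises to a double bond and C6-C5 rises to a double bond, while C4-C6 drops to a single bond and C5-C7 drops to a single bond. The para-bromophenyl group stays on C7, which now carries it on a double bond to C2.

Both barriers are electronic energies in the gas phase, counted from the reactant at its lowest located minimum, on geometries from B3LYP-D3(BJ)/def2-SVP. This step's barrier reads 14.7 kcal/mol at B3LYP-D3(BJ)/def2-SVP and 14.3 kcal/mol at B3LYP-D3(BJ)/def2-TZVP, a move by -0.4 kcal/mol. Its class, 212 steps computed alike, has a median of -0.1 kcal/mol for that change, with eight of ten from -0.5 kcal/mol to +0.3 kcal/mol: this step lies inside that span. The class's median move, -0.1 kcal/mol, is small: what counts on a next step of this class computed alike is the allowance: the barrier at B3LYP-D3(BJ)/def2-SVP with the median added came within 0.4 kcal/mol of the barrier at B3LYP-D3(BJ)/def2-TZVP in eight of ten or more of these steps. On this step itself 14.7 kcal/mol with the median added gives 14.6 kcal/mol, 0.3 kcal/mol from the 14.3 kcal/mol at B3LYP-D3(BJ)/def2-TZVP: within that allowance.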